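How high is the barrier in this step? Start with the drawing: `C[C:7](c1cc(-n2cnc3c(Cl)ncnc32)ccc1F)=[O:9].[FeH2:8]<-1<-2(<-[P:1](C(C)C)(C(C)C)CC[NH:3]1CC[P:4]2(C(C)C)C(C)C)<-[C-]#[O+]>>C[C@@H:7](c1cc(-n2cnc3c(Cl)ncnc32)ccc1F)[O-:9].[FeH+:8]<-1<-2(<-[C-]#[O+])<-[NH:3](CC[P:4]1(C(C)C)C(C)C)CC[P:1]2(C(C)C)C(C)C`

An arrow in the drawing is a bond whose two electrons come from the ligand. In the starting complex Fe8 bears carbon monoxide and an amine pincer with two diisopropylphosphino arms. Fe8 also holds H8a and H8b, N3 carries H3, and ethane bridges join N3 to P1 and to P4. The step is a hydride transfer from iron to a carbonyl carbon, which gives an ion pair. As the drawing has it, C7-H8a forms while Fe8-H8a breaks. The structures and energies come from a neural network potential named OrbMol v2. At the start the two drawn molecules form a single complex. On the ketone side, O9 sits on C7, which also carries a methyl group and an aryl ring. That ring bears fluorine on the carbon next to the one attached to C7, plus a fused pair of heteroaromatic rings, joined through nitrogen and bearing chlorine.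

The forecaster had the structures, the type of step, the method and a remark on the start, and no number. The forecaster took iron for a low-spin, electron-rich centre, with H8a and H8b probably opposite each other, each loosening the other's hold, which left H8a weakly held and strongly hydridic. The phosphine arms added to this, the single carbon monoxide withdrew only modestly, and iron was judged ready to release H8a. C7 looked activated by the electron-poor ring, and neither the ortho fluorine nor the methyl group seemed able to block approach. H3 was pictured staying on N3 and hydrogen-bonding to O9 as negative charge built there, which steadied both the saddle point and the product and made a gas-phase ion pair believable. H8b was then thought to support the cationic iron, left with a vacant site where H8a had been. Separating charge with nothing around the ions still cost energy, the forecaster reasoned, but the contact between alkoxide and proton and the electron-poor ring recovered much of it, pointing to a mildly uphill step and a modest barrier. The forecaster judged that an uphill step pointed to a saddle point somewhat late yet fairly central, with H8a stretched well past a normal iron-hydride length and the carbon-hydrogen bond still long.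

Now the calculation. OrbMol v2 imitates ωB97M-V/def2-TZVPD, and a small network taught at that level on like steps corrected its electronic energies. All three points were computed with paired spins, as a singlet. The zero is the first minimum, in gas-phase electronic energy. The step needs a climb of 4.2 kcal/mol to the saddle point. The start is one located arrangement of the partners, in one conformer, which need not be the lowest. The guess for the barrier, 10.0 kcal/mol, turned out 5.8 kcal/mol too high. The end lies 2.6 kcal/mol below the start. On the end minus the start the forecaster offered 4.0 kcal/mol, which is 6.6 kcal/mol too high. From the end, the step faces a barrier of 6.8 kcal/mol for the way back. Zero-point energy is missing from the electronic energies, while a hydrogen moves in this step.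

Then the geometry. No bond lengths are given for the start and the end, as too few were checked. C7-H8a is 1.68 Å at the top of the barrier. The guess for C7-H8a in the transition state, 1.62 Å, proved 0.06 Å too short. Fe8-H8a is 1.65 Å at the top of the barrier. The forecast of 1.69 Å for Fe8-H8a at the saddle point proved 0.04 Å too long. At the top of the barrier O9···H3 is 1.84 Å. N3-H3 comes to 1.03 Å at the top of the barrier. At the top of the barrier O9-C7 stands at 1.25 Å. Fe8-H8b is 1.55 Å at the top of the barrier. Fe8-N3 comes to 2.07 Å at the top of the barrier. At the top of the barrier Fe8-P4 reads 2.21 Å. Fe8-P1 measures 2.19 Å at the top of the barrier. At the end H3 is still on N3 and holds O9, and the two ions lie together as a pair. The drawing leaves it out, but at the end H8a is still held by Fe8 as well.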